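Start with what is drawn. The nucleophile `CC[O-:4]` carries a formal negative charge on O4, and O4 sits on an ethyl group. The electrophile `[CH3:2][Br:3]` is a methyl carbon, C2, bearing three hydrogens and the bromine Br3. In the step, O4-C2 forms and C2-Br3 breaks, giving the ether `CCOC` and free `[Br-]`.

What would one make of this from the structures alone? The forecaster reasoned that a carbon with only hydrogens around it should offer an open approach from the side opposite the bromine. It thought that the ethyl group on oxygen would get in the way of the attacking lone pair very little. The forecaster judged the alkoxide to be a reactive anion with its charge kept on one oxygen. It reasoned that the surrounding medium would stabilise this compact anion better than a saddle point whose charge is spread over oxygen and bromine, and that this should add to the climb. For the energy of the whole step, the forecaster argued that a weak bond to bromine would be traded for a stronger bond to oxygen, and that the charge should sit comfortably on a large bromide. Both points were expected to push toward the products.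

Now to the energies, and a word on convention comes with them: unless something else is named, an energy here is an electronic energy at ωB97M-V/def2-TZVP on geometries from B3LYP-D3(BJ)/ma-def2-SVP (with p functions on hydrogen) in a conductor-like polarizable continuum model of acetonitrile, and a barrier is counted from the separated molecules; the geometries were optimised in that medium too. For the saddle point of this substitution the calculation finds a 3.8 kcal/mol barrier in electronic energy above the separated molecules at ωB97M-V/def2-TZVP//B3LYP-D3(BJ)/ma-def2-SVP (with p functions on hydrogen) in a conductor-like polarizable continuum model of acetonitrile. On the height of that climb, the blind forecast of 14.0 kcal/mol for the barrier in electronic energy above the separated molecules at ωB97M-V/def2-TZVP//B3LYP-D3(BJ)/ma-def2-SVP (with p functions on hydrogen) in a conductor-like polarizable continuum model of acetonitrile lies 10.2 kcal/mol over the calculated value. Across the whole step the computed structures give a reaction energy in electronic energy between the separate, relaxed molecules of the two sides at ωB97M-V/def2-TZVP//B3LYP-D3(BJ)/ma-def2-SVP (with p functions on hydrogen) in a conductor-like polarizable continuum model of acetonitrile that comes to -54.3 kcal/mol. The blind forecast of -28.0 kcal/mol for the reaction energy in electronic energy between the separate, relaxed molecules of the two sides at ωB97M-V/def2-TZVP//B3LYP-D3(BJ)/ma-def2-SVP (with p functions on hydrogen) in a conductor-like polarizable continuum model of acetonitrile lies 26.3 kcal/mol over the calculated value.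

The same saddle point can be quoted from another starting point. The two partners form a complex on the way in, and counting from there leaves an 8.0 kcal/mol barrier in electronic energy above the complex of the two partners at ωB97M-V/def2-TZVP//B3LYP-D3(BJ)/ma-def2-SVP (with p functions on hydrogen) in a conductor-like polarizable continuum model of acetonitrile. At the level of the geometries themselves, counted from the complex of the two partners the barrier in electronic energy at B3LYP-D3(BJ)/ma-def2-SVP (with p functions on hydrogen) in a conductor-like polarizable continuum model of acetonitrile is 2.9 kcal/mol higher than counted from the separated molecules. Keep basis-set superposition in mind: with a double-zeta basis, partners that sit close use each other's basis functions, so the complex and the saddle point both come out a few kcal/mol too low relative to the separated molecules.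

The remaining question is what other levels make of the same geometries. Set side by side, the barrier in electronic energy above the separated molecules in a conductor-like polarizable continuum model of acetonitrile, always with the saddle point and the minima on both sides as optimised at B3LYP-D3(BJ)/ma-def2-SVP (with p functions on hydrogen), comes to 2.7 kcal/mol at B3LYP-D3(BJ)/ma-def2-SVP (with p functions on hydrogen), 0.4 kcal/mol at B3LYP-D3(BJ)/def2-TZVP, 4.4 kcal/mol at ωB97X-D/def2-TZVP and 3.8 kcal/mol at ωB97M-V/def2-TZVP.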